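The forecaster's first thought on seeing `C[C:6](C)([CH:8]=O)[C@@H:5](O)[CH2:9]O` was that four carbons would trade partners in a closed array. To the forecaster, an exchange of that sort between closed-shell carbons should lack any good orbital overlap. It reasoned that the climb would therefore be of the size it assumed for exchanges of this kind. The forecaster thought the formyl group could take up the incoming C9 through its carbonyl group. It argued that the hydroxyl group on C5 would steady positive character growing there, and it expected this to help C5-C9 come apart. With both helpers the forecaster expected a barrier toward the bottom of its range. For the geometry, the forecaster pictured C5-C9 as strongly stretched and expected C9-C8 to be long but clearly developing. The forecaster judged the products to lie above the reactant in energy, and it concluded that the transition state would be late.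

For my own bookkeeping, here is what the drawn structures say. The whole step is `C[C:6](C)([CH:8]=O)[C@@H:5](O)[CH2:9]O>>C[C:6](C)=[CH:5]O.O=[CH:8][CH2:9]O`. In the reactant C6 carries two methyl groups and the formyl carbon C8, and C5 carries a hydroxyl group and the hydroxymethyl carbon C9. In the products C9-C8 is a new bond, C6-C8 breaks and C5-C9 breaks. That leaves `C[C:6](C)=[CH:5]O` and `O=[CH:8][CH2:9]O`. The reacting atoms C5, C6, C8 and C9 form a ring of four atoms at the transition state.

The RGD1 data set gives the saddle point and the energies: electronic energies at B3LYP-D3/TZVP in the gas phase, each side as the set optimised it, each molecule on its own. Ours, on the set's geometries, are the bond orders (Wiberg, IAO basis) and the IAO charges, at B3LYP-D3(BJ)/def2-SVP. The set assigned the saddle point to this reaction with a trained classifier, and it reports no path followed from it at a DFT level.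

Geometry comes before energies in these notes. For the bond between the two departing carbons, the optimised saddle point has C9-C8 at 1.97 Å at the transition state. The forecast of 2.00 Å for C9-C8 is 0.03 Å longer than the calculated value and counts as a hit. The bond from C5 to the hydroxymethyl carbon is next, and here the structure shows C5-C9 at 2.37 Å. About this distance: the forecast of 2.30 Å for C5-C9 is 0.07 Å shorter than the calculated value and counts as a hit. The third side of the ring is worth writing down too: C6-C8 at the transition state, 1.64 Å, is shorter than C5-C9, 2.37 Å.

Now the bond orders, as shares of each bond's change. On the two breaking bonds: C5-C9 has made 77% of its change in bond order at the transition state, and C6-C8 has made 23% of its change in bond order. For the new bond, C9-C8 has made 51% of its change in bond order. Over the set, on average the three forming and breaking bonds stand at 50% of their change in bond order. Where that places the saddle point: the blind forecast that the transition state would be late does not hold: the transition state is central.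

Energies go at the bottom of the page. From reactant to products the calculation finds a reaction energy that comes to 21.5 kcal/mol. For the back reaction there is a reverse barrier above the separate products that comes to 57.1 kcal/mol. In the forward direction the computed result is a barrier above the reactant that comes to 78.6 kcal/mol. As for that height, the blind forecast of 95.0 kcal/mol for the barrier lies 16.4 kcal/mol over the calculated value.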